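A forecaster working on this case could see the drawn structures, the bonds that change, the level and the medium, and it could see no number of the calculation. The step as drawn is `C[CH:4]=[N+:2]=[N-:7].COC[CH:9]=[C:3](C)C>>COC[C@H:9]1[N:7]=[N:2][C@H:4](C)[C:3]1(C)C`. The step drawn here, read from left to right, is a 1,3-dipolar cycloaddition of a diazo compound to an alkene. Partner A is `C[CH:4]=[N+:2]=[N-:7]`, which bears N2, C4 and N7, and partner B is `COC[CH:9]=[C:3](C)C`, which bears C3 and C9.

C4 is the carbon end of the diazo unit and carries one methyl group, N7 is the terminal nitrogen, and N2 stands between them. As drawn, N2 bears a formal positive charge and N7 a formal negative charge, and the product bears neither. C3 carries two methyl groups, and C9 carries the methoxymethyl group. Two bonds form, C4-C3 and N7-C9, and a five-membered ring closes through C4, N2, N7, C9 and C3. In the same step C3-C9 drops to a single bond, and C4-N2 drops to a single bond.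

The forecaster reasoned that both partners were electron rich. It reasoned that a diazo carbon would normally seek the less substituted alkene carbon, and that here it would have to bond to C3 instead. The forecaster argued that this pairing of two electron-rich ends would work against orbital matching. It thought that the alkene had no activating group to help. The forecaster judged that uniting two molecules would add an entropic cost to the climb. From all this it expected a barrier above that of a simple diazo compound adding to a terminal alkene.

For the geometry, the forecaster reasoned that C4 should be slow to approach the carbon with two methyl groups, and that this distance should stay long. It expected N7 to be further advanced toward C9, on the larger orbital lobe of that less substituted carbon, with a shorter distance as a result. The forecaster pictured both bonds as still remote from their final lengths and the pi systems as substantially bent, and it concluded that the transition state would be central.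

The calculation can speak to each of these items in turn: the height of the climb, the two distances and the position of the saddle point. In what follows, energies are given in free energy (harmonic, 1 M) at ωB97M-V/def2-TZVP//B3LYP-D3(BJ)/def2-SVP in the gas phase and a barrier is counted from the separated molecules, unless something else is named. The optimised saddle point has a single imaginary frequency of 442i cm-1, and the path has a single stage. The calculation gives a barrier that comes to 30.8 kcal/mol above the separated molecules, in free energy (harmonic, 1 M) at ωB97M-V/def2-TZVP//B3LYP-D3(BJ)/def2-SVP in the gas phase. The blind forecast of 34.0 kcal/mol for the barrier in free energy (harmonic, 1 M) above the separated molecules at ωB97M-V/def2-TZVP//B3LYP-D3(BJ)/def2-SVP in the gas phase lies 3.2 kcal/mol over the calculated value. The same step carries a reaction energy that comes to -20.6 kcal/mol between the separate, relaxed molecules of the two sides, in free energy (harmonic, 1 M) at ωB97M-V/def2-TZVP//B3LYP-D3(BJ)/def2-SVP in the gas phase.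

The frontier orbitals of the two partners are a further point of record. Partner A has the HOMO of partner A at -5.7 eV at B3LYP-D3(BJ)/def2-SVP and the LUMO of partner A at -1.2 eV at B3LYP-D3(BJ)/def2-SVP. Partner B has the HOMO of partner B at -6.5 eV at B3LYP-D3(BJ)/def2-SVP and the LUMO of partner B at 0.2 eV at B3LYP-D3(BJ)/def2-SVP. The gap from the HOMO of partner A to the LUMO of partner B at B3LYP-D3(BJ)/def2-SVP, 5.9 eV, is larger than the gap from the HOMO of partner B to the LUMO of partner A at B3LYP-D3(BJ)/def2-SVP, 5.3 eV.

The distances come now, one bond at a time. The path ends with C4-C3 measuring 1.55 Å at the product end of the path. The optimised structure has C4-C3 measuring 2.28 Å at the transition state. The forecast of 2.42 Å for C4-C3 is 0.14 Å longer than the calculated value and counts as a hit. For the nitrogen-carbon bond, the path ends with N7-C9 measuring 1.49 Å at the product end of the path. The same structure shows N7-C9 measuring 2.27 Å at the transition state. The forecast of 2.20 Å for N7-C9 is 0.07 Å shorter than the calculated value and counts as a hit.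

The motion across the saddle point is shared out between the two new bonds. C4-C3 makes up 63% of the stretching of the two forming bonds in the imaginary mode, and N7-C9 makes up 37% of the stretching of the two forming bonds in the imaginary mode.

Distances alone leave open how far the bonding itself has come, and for that a second measure is needed. Here, bond orders are Wiberg bond orders in the IAO basis and charges are IAO charges, at B3LYP-D3(BJ)/def2-SVP. The saddle point has C4-C3 with a bond order of 0.34 at the transition state and N7-C9 with a bond order of 0.30. Among the bonds already present in the partners it has C4-N2 with a bond order of 1.27, C3-C9 with a bond order of 1.52 and N2-N7 with a bond order of 2.27. C4-C3 has made 35% of its change in bond order, and N7-C9 has made 30% of its change in bond order. At the transition state, C4-C3 and N7-C9 are about equally far along. On average the two forming bonds stand at 33% of their change in bond order at the transition state. The blind forecast that the transition state would be central does not hold: the saddle point is early.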